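Which bonds, named by their atom labels, have to be made and broken in `O=[C:7]=[C:6](c1ccoc1)/[CH:3]=[CH:5]\[CH:2]=[CH2:1]>>O=[C:7]1[CH2:1][CH:2]=[CH:5][CH:3]=[C:6]1c1ccoc1`? As drawn, from left to right, this step is a six-electron ring closure of a dienylketene to a cyclohexa-2,4-dienone.

What does the reactant hold at its reacting atoms? It is an open chain of six carbons, with C7 at one end and C1 at the other. C7 is the ketene carbon: it bears the oxygen through a double bond and is joined to C6 through a second double bond. C6 carries the furan ring, attached through a ring carbon that is not adjacent to the ring oxygen, and a single bond joins C6 to C3. C3 and C5 each bear one hydrogen and share a double bond, with C6 and C2 on the same side of it. A single bond joins C5 to C2. C2 bears one hydrogen and is doubly bonded to C1, the methylene end of the chain, which bears two hydrogens.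

Which bond is made? C7-C1 forms, joining the ketene carbon to the methylene end. As drawn, this is the one new bond, and no bond breaks outright.

What happens to the remaining bonds of the chain? Five bonds change order. C7-C6 drops to a single bond. C6-C3 rises to a double bond. C3-C5 drops to a single bond. C5-C2 rises to a double bond. C2-C1 drops to a single bond. No bond of the furan ring is among them, and no hydrogen changes its carbon.

What is new in the product? `O=[C:7]1[CH2:1][CH:2]=[CH:5][CH:3]=[C:6]1c1ccoc1` has a six-membered carbocycle closed by C7-C1, with a ring ketone at C7, a ring methylene at C1 and the furan ring on C6.

B3LYP-D3(BJ)/def2-SVP for energies, geometries and harmonic frequencies alike, an ideal gas at 298.15 K and 1 atm; in this class one molecule passes through the saddle point, and barriers count from the reactant at its lowest located minimum.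

Added here are the changes in zero-point energy and thermal enthalpy and the entropy term, which is minus the temperature times the change in entropy.

In electronic energy 9.1 kcal/mol, in free energy 10.4 kcal/mol: this reaction's correction comes to +1.3 kcal/mol.

The entropy term alone comes to +2.3 kcal/mol: a single molecule keeps its translation and nearly all its rotation on the way to the saddle point.

66 reactions counted for the class: a median correction of +1.3 kcal/mol, four in five between +0.7 kcal/mol and +2.1 kcal/mol; here it lies inside that range.

A margin of 0.8 kcal/mol around the electronic barrier plus 1.3 kcal/mol took in at least four in five of these reactions: keep it for a further reaction.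

9.1 kcal/mol plus 1.3 kcal/mol makes 10.4 kcal/mol; computed: 10.4 kcal/mol; the gap, 0.0 kcal/mol, lies inside the margin.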